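The ethyl group of `CC[N:8]=[N+:3]=[N-:7]` sits on N8, at one end of the three-nitrogen chain; N3 stands in the middle and N7 at the other end, with no group on it. In `CS(=O)(=O)/[CH:2]=[CH:1]/C` the carbon-carbon double bond C2-C1 carries a methylsulfonyl group on C2 and a methyl group on C1, and each of these carbons also holds one hydrogen. The step as drawn is `CC[N:8]=[N+:3]=[N-:7].CS(=O)(=O)/[CH:2]=[CH:1]/C>>CC[N:8]1[N:3]=[N:7][C@H:1](C)[C@H:2]1S(C)(=O)=O`. The step drawn here, read from left to right, is a 1,3-dipolar cycloaddition of an azide to an alkene.

Which atoms become joined? N8-C2 forms and N7-C1 forms, so the nitrogen with the ethyl group bonds to the carbon with the methylsulfonyl group, and the drawn product holds a ring of five atoms: N8, N3, N7, C1 and C2. C2-C1 drops to a single bond, and N8-N3 drops to a single bond as well.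

Where does the saddle point come from? It and the minima on both sides were optimised at B3LYP-D3(BJ)/def2-SVP, and at this saddle point the reacting atoms form a ring of five atoms. Every other level here is a single point on those geometries. Read every energy as electronic energy at B3LYP-D3(BJ)/def2-SVP in the gas phase unless the sentence names something else, and every barrier as measured from the separated molecules.

What does a change of level do to this barrier? Take the two other levels in turn. For the first of them, from B3LYP-D3(BJ)/def2-SVP to M06-2X/6-311+G(d,p)//B3LYP-D3(BJ)/def2-SVP the barrier, counted from the separated molecules, rises by 6.9 kcal/mol; both barriers are in electronic energy in the gas phase. For the second, from B3LYP-D3(BJ)/def2-SVP to PBE0-D3(BJ)/def2-SVP//B3LYP-D3(BJ)/def2-SVP the barrier, counted from the separated molecules, moves by 0.3 kcal/mol, which counts as about the same; both barriers are in electronic energy in the gas phase.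

How high, then, is the barrier at each level? Level after level on the same structures (the saddle point and the minima on both sides, from B3LYP-D3(BJ)/def2-SVP), the barrier in electronic energy above the separated molecules in the gas phase reads 7.5 kcal/mol at B3LYP-D3(BJ)/def2-SVP, 14.4 kcal/mol at M06-2X/6-311+G(d,p) and 7.2 kcal/mol at PBE0-D3(BJ)/def2-SVP.

And how far apart do the two sides of the reaction lie? The calculation finds a reaction energy of -33.3 kcal/mol between the separate, relaxed molecules of the two sides, in electronic energy at B3LYP-D3(BJ)/def2-SVP in the gas phase. Next comes a reaction energy of -35.0 kcal/mol between the separate, relaxed molecules of the two sides, in electronic energy at M06-2X/6-311+G(d,p)//B3LYP-D3(BJ)/def2-SVP in the gas phase. The remaining level gives a reaction energy of -40.2 kcal/mol between the separate, relaxed molecules of the two sides, in electronic energy at PBE0-D3(BJ)/def2-SVP//B3LYP-D3(BJ)/def2-SVP in the gas phase.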